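`CC(=O)C[N+:4]([B-:3](F)(F)[CH2:7][CH:9]=[CH2:2])=[CH2:6]`

The ring to watch has six atoms at the saddle point, B3, N4, C6, C2, C9 and C7, and it lies as a chair. The reaction as drawn is `CC(=O)C[N+:4]([B-:3](F)(F)[CH2:7][CH:9]=[CH2:2])=[CH2:6]>>CC(=O)C[N:4]([B:3](F)F)[CH2:6][CH2:2][CH:9]=[CH2:7]`. The step drawn here, read from left to right, is a transfer of the allyl group from boron to the imine carbon within the adduct of an allylborane with an imine, over a ring of six, giving an aminoborane.

In the reactant, B3 and N4 are joined by a single bond, with a formal negative charge on B3 and a formal positive charge on N4. B3 also carries two fluorines and the allyl group, attached through its methylene carbon C7. C9 is the middle carbon of that group, and C2 is its terminal carbon, joined to C9 by a double bond. N4 carries a methylene group bearing an acetyl group, and a double bond to C6, the imine carbon, which has two hydrogens.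

C2-C6 forms, joining the terminal alkene carbon to the imine carbon, and C7-B3 breaks, taking the allyl group off boron. The double bond of the allyl group changes place: C9-C7 rises to a double bond and C2-C9 drops to a single bond. N4-C6 drops to a single bond as well. The product is neutral: B3 now bears two fluorines and N4, and N4 carries a chain of four carbons that ends in the C9-C7 double bond.

The class here is one where one molecule passes through the saddle point; the barriers stand above the reactant at its lowest located minimum, and B3LYP-D3(BJ)/def2-SVP supplied energies, geometries and harmonic frequencies, for an ideal gas at 298.15 K and 1 atm. A Gibbs free energy of activation adds to the electronic barrier the changes in zero-point energy, thermal enthalpy and, times minus the temperature, entropy. In electronic energy the barrier is 4.4 kcal/mol, in free energy 6.6 kcal/mol: this step's correction comes to +2.2 kcal/mol. With 192 of the class's steps counted the median correction is +1.6 kcal/mol; four in five range from +1.0 kcal/mol to +2.4 kcal/mol; the step told here lies inside that range. To estimate a further step of this class, add 1.6 kcal/mol to its electronic barrier and expect to be within 0.8 kcal/mol, as for at least four in five counted steps. Tried on this step: 4.4 kcal/mol and 1.6 kcal/mol add up to 6.0 kcal/mol; the calculation gives 6.6 kcal/mol: 0.6 kcal/mol off, inside the margin.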